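We start at the board with the groups on the reacting atoms in `C1CC1[N+:7](=[CH2:1])[O-:6].FC(F)(F)[C:4]1=[CH:3]CCC1>>FC(F)(F)[C@:4]12CCC[C@H:3]1[CH2:1][N:7](C1CC1)[O:6]2`. C4 carries the trifluoromethyl group and sits in a five-membered ring beside C3, which carries one hydrogen. On the other partner C1 is a methylene end, O6 bears the negative charge, and N7 bears the positive charge and the cyclopropyl group. Two bonds must form, C1-C3 and O6-C4. C1-N7 drops to a single bond, and C3-C4 drops to a single bond.

The step drawn here, read from left to right, is a 1,3-dipolar cycloaddition of a nitrone to an alkene. The group on the reacting carbon of the ring sits under the dipole's middle atom, and the ring that holds the reacting double bond points away from that atom.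

What should all this cost? From the structures one would expect the trifluoromethyl group to pull electron density out of the ring double bond and make it a reasonable partner for C1. The forecaster reasoned that a quaternary centre at C4 would cost energy and work against this. The forecaster judged that the barrier would land above that of a simple terminal alkene. For the reaction energy the forecaster reasoned that two sigma bonds replacing one pi bond and the dipole should release a great deal of energy. It expected the quaternary centre and the fused ring system to trim that release.

Before any number we fix our convention: the level is ωB97M-V/def2-TZVP//B3LYP-D3(BJ)/def2-SVP in the gas phase, the energies are given in electronic energy and a barrier is counted from the separated molecules, unless something else is named. The saddle point stands at a 12.8 kcal/mol barrier above the separated molecules, in electronic energy at ωB97M-V/def2-TZVP//B3LYP-D3(BJ)/def2-SVP in the gas phase. The blind forecast of 18.0 kcal/mol for the barrier in electronic energy above the separated molecules at ωB97M-V/def2-TZVP//B3LYP-D3(BJ)/def2-SVP in the gas phase turned out 5.2 kcal/mol too high.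

Now we walk through the kinds of energy, starting from this electronic value. Zero-point energy is the vibrational energy that a molecule keeps even at the bottom of its well. With that term in place we have a 14.0 kcal/mol barrier above the separated molecules, in electronic energy with zero-point energy at ωB97M-V/def2-TZVP//B3LYP-D3(BJ)/def2-SVP in the gas phase. Enthalpy places the saddle point at a 13.4 kcal/mol barrier above the separated molecules, in enthalpy at ωB97M-V/def2-TZVP//B3LYP-D3(BJ)/def2-SVP in the gas phase. Free energy then brings us to a 27.8 kcal/mol barrier above the separated molecules, in free energy (harmonic, 1 atm) at ωB97M-V/def2-TZVP//B3LYP-D3(BJ)/def2-SVP in the gas phase. The low-mode treatment gives a 28.2 kcal/mol barrier above the separated molecules, in free energy (low modes after Grimme, 1 atm) at ωB97M-V/def2-TZVP//B3LYP-D3(BJ)/def2-SVP in the gas phase. Changing the standard state, we arrive at a 26.4 kcal/mol barrier above the separated molecules, in free energy (low modes after Grimme, 1 M) at ωB97M-V/def2-TZVP//B3LYP-D3(BJ)/def2-SVP in the gas phase. Its harmonic counterpart is a 25.9 kcal/mol barrier above the separated molecules, in free energy (harmonic, 1 M) at ωB97M-V/def2-TZVP//B3LYP-D3(BJ)/def2-SVP in the gas phase.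

So far every count has started from the separated molecules, and we can move that zero. Taking the complex as the start, the same saddle point carries a 15.4 kcal/mol barrier above the complex of the two partners, in electronic energy at ωB97M-V/def2-TZVP//B3LYP-D3(BJ)/def2-SVP in the gas phase. The free-energy count from that start stands at a 17.8 kcal/mol barrier above the complex of the two partners, in free energy (low modes after Grimme, 1 M) at ωB97M-V/def2-TZVP//B3LYP-D3(BJ)/def2-SVP in the gas phase.

Where does the step lead? The path ends with a reaction energy that comes to -31.3 kcal/mol between the minima at the two ends of the path, in electronic energy at ωB97M-V/def2-TZVP//B3LYP-D3(BJ)/def2-SVP in the gas phase. The geometry method gives a reaction energy that comes to -24.9 kcal/mol between the minima at the two ends of the path, in electronic energy at B3LYP-D3(BJ)/def2-SVP in the gas phase. The two sides as free molecules show a reaction energy that comes to -39.2 kcal/mol between the separate, relaxed molecules of the two sides, in electronic energy at ωB97M-V/def2-TZVP//B3LYP-D3(BJ)/def2-SVP in the gas phase. The blind forecast of -28.0 kcal/mol for the reaction energy in electronic energy between the separate, relaxed molecules of the two sides at ωB97M-V/def2-TZVP//B3LYP-D3(BJ)/def2-SVP in the gas phase turned out 11.2 kcal/mol too high.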